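The imine in `[BH3-:7][NH3+:6].C[C:3](C)=[N:5]c1cccc(Cl)c1>>[BH2:7][NH2:6].C[CH:3](C)[NH:5]c1cccc(Cl)c1` has two methyl groups on C3, and on N5 a phenyl ring with a chlorine meta to the point of attachment. The step drawn here, read from left to right, is a transfer of two hydrogens from an amine borane to an imine. In the amine borane, B7 and N6 are joined by a single bond and each carries three hydrogens; B7 bears the formal negative charge and N6 the formal positive charge. H7 is one of the hydrogens on boron and H6 one of those on nitrogen. In the imine, C3 and N5 are joined by a double bond and neither atom carries a hydrogen as drawn. On the boron side, B7-H7 breaks and H7-C3 forms. On the nitrogen side, H6-N6 breaks and H6-N5 forms. C3-N5 drops to a single bond. B7 and N6 now bear two hydrogens each and no formal charges as drawn. C3 now bears the former H7 beside its two methyl groups, and N5 bears the former H6 beside the ring. The geometries come from B3LYP-D3(BJ)/def2-SVP; the barriers, electronic energies in the gas phase, count from the separated molecules. This step's barrier reads 13.3 kcal/mol at B3LYP/def2-SVP and 5.4 kcal/mol at B3LYP-D3(BJ)/def2-SVP, a move by -7.9 kcal/mol. Computed alike, 122 steps of its class show a median move of -7.3 kcal/mol; eight of ten of those steps lie between -8.3 kcal/mol and -5.9 kcal/mol: this step lies inside that span. For a next step of this class computed alike, add the class's median to its barrier at B3LYP/def2-SVP and allow 1.4 kcal/mol either way for the barrier at B3LYP-D3(BJ)/def2-SVP: no fewer than eight of ten counted steps lay within the allowance. Left as it stands, this step's 13.3 kcal/mol at B3LYP/def2-SVP lies 7.9 kcal/mol from its barrier at B3LYP-D3(BJ)/def2-SVP; the median puts the sum at 6.0 kcal/mol, a distance of 0.6 kcal/mol: within the allowance. This step belongs to the 122 steps counted. This step's barrier is better taken from ωB97M-V/def2-TZVP, which on the same geometries gives 12.5 kcal/mol.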